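`CO[C:4]1=[C:8](Cl)[C:9](=[O:6])[C:1](=[O:5])[O:3]1`

Draw the two reactants and most of what you see is shared: a five-membered ring of O3, C4, C8, C9 and C1, with chlorine on C8, a carbonyl oxygen O6 on C9, and a carbonyl oxygen O5 on C1, which closes back onto O3. What differs is the group on C4: `CO[C:4]1=[C:8](Cl)[C:9](=[O:6])[C:1](=[O:5])[O:3]1` carries a methoxy group there, and `CC(=O)c1ccc([C:4]2=[C:8](Cl)[C:9](=[O:6])[C:1](=[O:5])[O:3]2)cc1` carries a 4-acetylphenyl group. Both O3-C1 and C1-C9 break, and C1 leaves with O5 as carbon monoxide. What stays behind is `CO[C:4](=[O:3])[C:8](Cl)=[C:9]=[O:6]` or `CC(=O)c1ccc([C:4](=[O:3])[C:8](Cl)=[C:9]=[O:6])cc1`. In that opened chain O3-C4 rises to a double bond, C8-C4 drops to a single bond and C9-C8 rises to a double bond, while in the carbon monoxide C1-O5 rises to a triple bond. The varied group therefore stands directly on an atom whose bonds change.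

The forecaster reasoned that O3 would push its lone pair into C4 as the ring opened. The barrier should then depend on how willing C4 would be to accept that push. The forecaster reasoned that a second oxygen on C4 would stabilise the methoxy reactant, and it argued that this stabilisation would have to be paid for on the way to the transition state. The 4-acetylphenyl ring should be a much weaker donor, which would leave C4 more open to O3. The forecaster expected the 4-acetylphenyl member to open with the lower barrier, and it guessed a size for the gap.

The level is ωB97M-V/def2-TZVP//B3LYP-D3(BJ)/def2-SVP in the gas phase and the energies are given in electronic energy, unless something else is named; a barrier is counted from the reactant at its lowest located minimum. On the direction: the blind forecast that the 4-acetylphenyl member would have the lower barrier does not hold: the barrier in electronic energy above the reactant at its lowest located minimum at ωB97M-V/def2-TZVP//B3LYP-D3(BJ)/def2-SVP in the gas phase for the 4-acetylphenyl member, 32.6 kcal/mol, is higher than that for the methoxy member, 19.5 kcal/mol. The blind forecast of 2.0 kcal/mol for the gap by which the 4-acetylphenyl member would lie below the other, both barriers taken in electronic energy above the reactant at its lowest located minimum at ωB97M-V/def2-TZVP//B3LYP-D3(BJ)/def2-SVP in the gas phase, came out 15.1 kcal/mol too large. Set side by side, the barrier in electronic energy above the reactant at its lowest located minimum at ωB97M-V/def2-TZVP//B3LYP-D3(BJ)/def2-SVP in the gas phase of the methoxy member lies 13.1 kcal/mol below that of the 4-acetylphenyl member.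

Now to the transition state of each member. O3 sits on C4 beside the varied group, and the bond to ask about next is O3-C1. Bond orders are Wiberg bond orders in the IAO basis, at B3LYP-D3(BJ)/def2-SVP. At that bond, the two members are about the same in the O3-C1 distance and the share of its change in bond order that O3-C1 has made, all at the transition state.

The other bond that breaks is C1-C9, with C9 joined to C8 and C8 joined to C4. C1-C9 at the transition state of the 4-acetylphenyl member, 2.15 Å, is longer than that bond at the transition state of the methoxy member, 2.03 Å. In terms of bond order, the share of its change in bond order that C1-C9 has made at the transition state of the methoxy member, 56%, is smaller than that at the transition state of the 4-acetylphenyl member, 66%.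

Within each member the two breaking bonds can be set against each other. O3-C1 is further along than C1-C9 at the transition state of the methoxy member, and at the transition state of the 4-acetylphenyl member, O3-C1 is further along than C1-C9. As for the place along the path, the transition state is late in both members.

At the far end of the step stand the separate products, carbon monoxide and the opened chain. The reaction energy in electronic energy between the separate, relaxed molecules of the two sides at ωB97M-V/def2-TZVP//B3LYP-D3(BJ)/def2-SVP in the gas phase for the 4-acetylphenyl member, 20.1 kcal/mol, is higher than that for the methoxy member, 6.2 kcal/mol.

Does the C1-C9 distance at the transition state go along with the barrier in this pair?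

In this pair the lower barrier in electronic energy above the reactant at its lowest located minimum at ωB97M-V/def2-TZVP//B3LYP-D3(BJ)/def2-SVP in the gas phase goes with the shorter C1-C9 distance at the transition state.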